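The reaction `C[C@@H:4]1[N:3]=[N:7][CH2:2][CH:6]=[C:9]1c1ccoc1>>C/[CH:4]=[C:9](\c1ccoc1)[CH:6]=[CH2:2].[N:3]#[N:7]` starts from a six-membered ring of C4, N3, N7, C2, C6 and C9. C4 carries a methyl group and one hydrogen, and it is bonded to N3. C2 is a methylene group bonded to N7. C9 carries a furan ring and stands in a double bond to C6, which carries one hydrogen. The two nitrogen atoms N3 and N7 are joined by a double bond and lie between C4 and C2. The step drawn here, read from left to right, is a retro-Diels-Alder loss of dinitrogen from a 3,6-dihydropyridazine to a diene. Read from the drawings, C4-N3 and C2-N7 break, and the two nitrogen atoms leave as `[N:3]#[N:7]`. In the carbon chain that stays, C4-C9 rises to a double bond, C6-C2 rises to a double bond and C9-C6 drops to a single bond. N7-N3 ends as a triple bond. The methyl group remains on C4 and the furan ring on C9.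

The saddle point of this step and the minima on both sides were optimised at B3LYP-D3(BJ)/def2-SVP, and every other level named below is a single point on those geometries. How high is the barrier at the level of the optimisation? How far does that figure differ at the other levels? What energy separates the two sides of the reaction at each level? For the energies, what follows is electronic energy at B3LYP-D3(BJ)/def2-SVP in the gas phase wherever nothing else is named, with each barrier counted from the reactant at its lowest located minimum.

The shifts come ahead of the barriers themselves, and the levels come in the order their names suggest: one functional name with its suffix gone, one other basis set, then two other functionals. With the basis set held and the suffix gone from the name, in electronic energy in the gas phase, the change from B3LYP-D3(BJ)/def2-SVP to B3LYP/def2-SVP//B3LYP-D3(BJ)/def2-SVP moves the barrier, counted from the reactant at its lowest located minimum, by 0.1 kcal/mol, which counts as about the same. With the name of the functional held and the basis set exchanged, in electronic energy in the gas phase, the change from B3LYP-D3(BJ)/def2-SVP to B3LYP-D3(BJ)/6-31G(d)//B3LYP-D3(BJ)/def2-SVP moves the barrier, counted from the reactant at its lowest located minimum, by 0.6 kcal/mol, which counts as about the same. Two other functionals come next, and they share a basis set. For the first of these, in electronic energy in the gas phase, the change from B3LYP-D3(BJ)/def2-SVP to M06-2X/def2-TZVP//B3LYP-D3(BJ)/def2-SVP raises the barrier, counted from the reactant at its lowest located minimum, by 1.5 kcal/mol. For the second, in electronic energy in the gas phase, the change from B3LYP-D3(BJ)/def2-SVP to ωB97X-D/def2-TZVP//B3LYP-D3(BJ)/def2-SVP raises the barrier, counted from the reactant at its lowest located minimum, by 3.3 kcal/mol.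

The barriers themselves come in the same order, behind the figure at the level of the optimisation. For this saddle point, on the geometries optimised at B3LYP-D3(BJ)/def2-SVP, the saddle point's and those of the minima on both sides, the barrier in electronic energy above the reactant at its lowest located minimum in the gas phase comes to 10.6 kcal/mol at B3LYP-D3(BJ)/def2-SVP, 10.5 kcal/mol at B3LYP/def2-SVP, 9.9 kcal/mol at B3LYP-D3(BJ)/6-31G(d), 12.0 kcal/mol at M06-2X/def2-TZVP and 13.8 kcal/mol at ωB97X-D/def2-TZVP.

The two sides of the reaction, `C[C@@H]1N=NCC=C1c1ccoc1` on the left and `C=C/C(=C/C)c1ccoc1` with `N#N` on the right, are compared next, level by level in the same order. The comparison begins with a -29.2 kcal/mol reaction energy in electronic energy between the separate, relaxed molecules of the two sides at B3LYP-D3(BJ)/def2-SVP in the gas phase. Next to it stands a -33.4 kcal/mol reaction energy in electronic energy between the separate, relaxed molecules of the two sides at B3LYP/def2-SVP//B3LYP-D3(BJ)/def2-SVP in the gas phase, and then comes a -28.0 kcal/mol reaction energy in electronic energy between the separate, relaxed molecules of the two sides at B3LYP-D3(BJ)/6-31G(d)//B3LYP-D3(BJ)/def2-SVP in the gas phase. The last two levels give a -35.5 kcal/mol reaction energy in electronic energy between the separate, relaxed molecules of the two sides at M06-2X/def2-TZVP//B3LYP-D3(BJ)/def2-SVP in the gas phase and a -33.1 kcal/mol reaction energy in electronic energy between the separate, relaxed molecules of the two sides at ωB97X-D/def2-TZVP//B3LYP-D3(BJ)/def2-SVP in the gas phase.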